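`C1C[N+:3]([O-:2])=[CH:5]C1.COC(=O)C[C:4]#[CH:1]`

One change between the two reactions: the group on C4 is (methoxycarbonyl)methyl in one member and oxazol-2-yl in the other. The (methoxycarbonyl)methyl member as drawn: `C1C[N+:3]([O-:2])=[CH:5]C1.COC(=O)C[C:4]#[CH:1]>>COC(=O)C[C:4]1=[CH:1][C@@H:5]2CCC[N:3]2[O:2]1`. The oxazol-2-yl member as drawn: `C1C[N+:3]([O-:2])=[CH:5]C1.c1coc([C:4]#[CH:1])n1>>c1coc([C:4]2=[CH:1][C@H:5]3CCC[N:3]3[O:2]2)n1`. The partner `[O-:2][N+:3]1=[CH:5]CCC1` is the same in both. Reading the drawings, two bonds form, C5-C1 and O2-C4, and a five-membered ring closes through O2, N3, C5, C1 and C4. The varied group sits directly on C4, an atom that gains a bond; C1, its neighbour, gains the other new bond.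

What does the swap do to the barrier? How long is each new bond at the transition state? What charge sits on the three carbons that take part? Where does the step end?

Convention for these notes: read every energy as electronic energy at ωB97M-V/def2-TZVP on geometries from B3LYP-D3(BJ)/def2-SVP in the gas phase unless the sentence names something else, and every barrier as measured from the separated molecules. On the barrier, from the (methoxycarbonyl)methyl member to the oxazol-2-yl member the barrier in electronic energy above the separated molecules at ωB97M-V/def2-TZVP//B3LYP-D3(BJ)/def2-SVP in the gas phase goes up by 2.4 kcal/mol, from 9.4 kcal/mol to 11.8 kcal/mol.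

For what comes next, charges are IAO charges and bond orders are Wiberg bond orders in the IAO basis, at B3LYP-D3(BJ)/def2-SVP. The group stands on C4. The bond to ask about next is O2-C4. O2-C4 at the transition state of the oxazol-2-yl member, 2.30 Å, is longer than that bond at the transition state of the (methoxycarbonyl)methyl member, 2.12 Å. Then the other new bond, at C1: C5-C1 at the transition state of the oxazol-2-yl member, 2.06 Å, is shorter than that bond at the transition state of the (methoxycarbonyl)methyl member, 2.15 Å. C5-C1 is further along than O2-C4 at the transition state of the oxazol-2-yl member. And how far along the path does each saddle point stand? The transition state is early in both members.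

Now the charges, starting with the carbon that carries the group: the charge on C4 at the transition state of the (methoxycarbonyl)methyl member, 0.03 e, is more positive than that at the transition state of the oxazol-2-yl member, -0.01 e. Its neighbour in the triple bond comes next: the charge on C1 at the transition state of the oxazol-2-yl member, -0.22 e, is more positive than that at the transition state of the (methoxycarbonyl)methyl member, -0.28 e. On the carbon bonded to N3 in the ring partner, the charge on C5 at the transition state of the (methoxycarbonyl)methyl member, -0.03 e, and that at the transition state of the oxazol-2-yl member, -0.04 e, are about the same.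

Where does the step end? The reaction energy in electronic energy between the separate, relaxed molecules of the two sides at ωB97M-V/def2-TZVP//B3LYP-D3(BJ)/def2-SVP in the gas phase for the (methoxycarbonyl)methyl member, -53.6 kcal/mol, is lower than that for the oxazol-2-yl member, -52.4 kcal/mol. One more look at the two barriers: the barrier in electronic energy above the separated molecules at B3LYP-D3(BJ)/def2-SVP in the gas phase for the (methoxycarbonyl)methyl member, 4.1 kcal/mol, is lower than that for the oxazol-2-yl member, 6.2 kcal/mol.

And the O2-C4 distance at the transition state, beside the barrier?

In this pair the lower barrier in electronic energy above the separated molecules at ωB97M-V/def2-TZVP//B3LYP-D3(BJ)/def2-SVP in the gas phase goes with the shorter O2-C4 distance at the transition state.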